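Every atom keeps its partners across this step, and start and end are drawn alike. The pair are `[c:6]1(C(N)=[O:2])[c:1](-[c:5]2[c:8](F)ccc([cH:3]2)F)[n:7]c(-c2ccnc(n2)N)s1`, which is molecule A with C1-C5 as its moving part, and `c12c([cH:9][c:17](-[n:11]3[c:14](cc([n:10]3)C)[C:15](=[O:12])Nc3ccc(cc3F)/C(N3CCCCC3)=N\[H])[c:16](F)c1)cccc2`, which is molecule B with N11-C17 as its moving part. Both energies and geometries are those of a neural network potential, OrbMol v2. In molecule A a five-membered thiazole ring carries a benzene ring at C1, while in molecule B a five-membered pyrazole ring carries a naphthalene at N11. In each the step is a rotation about the bond linking two aromatic rings, by way of the flat form. At the moving part the two drawings read alike in one respect: a five-membered ring meets a six-membered ring, and the four flanking atoms carry the same set of groups, position for position. They part in two respects: the five-membered ring of molecule A joins through carbon and that of molecule B through nitrogen, and the six-membered ring of molecule B is fused to a further benzene ring. These molecules differ in more than the groups next to the axis. Further out, molecule A has a plain amide, an aminopyrimidine on its thiazole and a second fluorine on its benzene ring. Molecule B has a methyl group on its pyrazole, and its amide nitrogen leads to a fluorinated benzene ring carrying an amidine with a piperidine.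

Next to the axis of molecule A, C8 bears a fluorine, C3 bears a hydrogen, C6 bears an acyl carbon and N7 is bare. Going through the plane brings C6 of molecule A past C3 and N7 past C8. At the top the twist of one ring against the other of molecule A comes to 2°; it is about 60° at the outset and about 55° at the finish. O2 is the amide oxygen, and H3 belongs to the benzene ring. At the top, where C6 of molecule A meets C3, O2···H3 is down to 2.17 Å. The potential aims to copy ωB97M-V with def2-TZVPD.

Now to molecule B, read the same way. Of the four atoms beside the axis of molecule B, N10 is bare, C14 bears an acyl carbon, C9 bears a hydrogen and C16 bears a fluorine. In the flat form of molecule B C14 lines up with C9, and N10 with C16. A turn about C14-C15 of molecule B comes with the motion. The twist about N11-C17 of molecule B moves from about 50° through 5° at the top to about 55°. O12 is the amide oxygen, and H9 belongs to the naphthalene. Where C14 of molecule B passes C9, O12···H9 closes to 2.13 Å at the top. One transition state was found for each molecule, and others may exist.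

Now the energies, taken the same way for both. Counting starts at the first minimum, in gas-phase electronic energy. The computation returns a 4.9 kcal/mol barrier for molecule A and a saddle point 10.5 kcal/mol above the start for molecule B. A single starting conformer stands behind each barrier. The end of molecule A lies at 0.3 kcal/mol against the start, which counts as level. The end of molecule B lies at 0.2 kcal/mol against the start, which counts as level. Molecule B has the higher barrier, 5.6 kcal/mol above that of molecule A.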